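Which bonds have to be made and broken when `COC(=O)c1ccc([C:6]2=[C:4](C#N)[C@H:2]3O[C@@H:7]2[CH:5]=[CH:1]3)cc1>>COC(=O)c1ccc([C:6]#[C:4]C#N)cc1.o1[cH:2][cH:1][cH:5][cH:7]1` runs from left to right? Read the labels on both sides: two bonds break, C2-C4 and C7-C6, and no new bond forms between atoms that were apart. So this is one molecule coming apart into two.

What does the reactant look like as drawn? Its carbons C2, C4, C6, C7, C5 and C1 make a six-membered ring, and an oxygen bridges C2 and C7. That oxygen closes two five-membered rings, one through C4 and C6, the other through C1 and C5. The six-membered ring holds two double bonds, C6-C4 and C1-C5. C6 carries an aryl group, a six-carbon ring with the methyl ester group at its para position, and C4 carries the cyano group.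

Now cut C2-C4 and C7-C6. Which ring is left? The one through C1 and C5, with the oxygen in it, and that ring is furan. In it C2-C1 and C5-C7 rise to double bonds, and C1-C5 drops to a single bond. Each of its four carbons keeps its hydrogen, and both carbon-oxygen bonds stay in place.

What becomes of the two carbons that leave? C6-C4 rises to a triple bond, and the product is an alkyne with the aryl group at one end and the cyano group at the other. The ester and the cyano group themselves stand outside the list of changing bonds.

How high is the barrier on the way from one molecule to two?

Each number in a solvent rests on single points at the gas-phase geometries, in electronic energy at B3LYP-D3(BJ)/def2-SVP, and is set against the gas phase; the barrier is counted from the minimum at the reactant end of the path; up to 0.5 kcal/mol counts as about the same. For this step the calculation finds a barrier of 32.8 kcal/mol in the gas phase. The conductor-like model lowers the barrier by 0.7 kcal/mol in acetonitrile and lowers it by 0.3 kcal/mol in toluene: the second counts as about the same as in the gas phase. SMD lowers the barrier by 0.1 kcal/mol in acetonitrile and raises it by 0.2 kcal/mol in toluene: both count as about the same as in the gas phase. For acetonitrile SMD leaves the barrier 0.6 kcal/mol above the conductor-like model's, the larger of the two gaps between the models. By charge is meant the IAO charge. The labelled atoms are the ring carbons C1, C2, C4, C5, C6 and C7 of the reactant as drawn, and at them C2-C4 and C7-C6 break, C2-C1 and C5-C7 rise to double bonds, C6-C4 rises to a triple bond and C1-C5 drops to a single bond. At the transition state the labelled atoms bear about as much charge, signs aside, as at the reactant end of the path. In every 100 steps computed alike whose labelled atoms bear about as much charge, signs aside, at the transition state, acetonitrile in the conductor-like model lowers the barrier in 46, raises it in 18 and leaves it about the same in 36: this step belongs to the 46 with the lower barrier; in SMD acetonitrile leaves this step's barrier about the same.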